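Two bonds have to be made in `Br[C:5]#[N+:8][O-:2].CS[C:9]1=[CH:4]C(=O)CCC1>>CS[C@:9]12CCCC(=O)[C@H:4]1[O:2][N:8]=[C:5]2Br`: C5-C9 and O2-C4. No bond on the left is broken outright. C5-N8 is drawn triple on the left and double on the right, and C9-C4 drops to a single bond. C5 carries the bromine, while N8 and O2 carry the formal plus and minus charges. C9 bears the methylthio group, and C4 stands next to the ketone carbon of the six-membered ring. In the product, C5 is joined to C9 and O2 to C4, so a new ring closes through N8 and is fused to the old one.

The step drawn here, read from left to right, is a 1,3-dipolar cycloaddition of a nitrile oxide to an alkene.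

At the saddle point the reacting atoms C5, N8, O2, C4 and C9 form a ring of five atoms. This saddle point and the minima on both sides were optimised at B3LYP-D3(BJ)/def2-SVP, and every other level here is a single point on those geometries. How high is the barrier at that level? How far from that value do the other levels put it, and what reaction energy comes with each?

The setting, unless another is named: electronic energy, B3LYP-D3(BJ)/def2-SVP, the gas phase, with a barrier measured from the separated molecules. On its own optimised geometries, the calculation arrives at a 10.0 kcal/mol barrier at B3LYP-D3(BJ)/def2-SVP in the gas phase, in electronic energy, above the separated molecules. The reaction energy to set beside it is a reaction energy of -38.3 kcal/mol at B3LYP-D3(BJ)/def2-SVP in the gas phase, in electronic energy, between the separate, relaxed molecules of the two sides.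

The series starts with the dispersion term taken away, which gives a 20.9 kcal/mol barrier at B3LYP/def2-SVP//B3LYP-D3(BJ)/def2-SVP in the gas phase, in electronic energy, above the separated molecules. That level has a reaction energy of -27.5 kcal/mol at B3LYP/def2-SVP//B3LYP-D3(BJ)/def2-SVP in the gas phase, in electronic energy, between the separate, relaxed molecules of the two sides. At B3LYP-D3(BJ)/def2-SVP, in electronic energy, the D3(BJ) dispersion term lowers the barrier, counted from the separated molecules, by 10.9 kcal/mol.

Now only the basis set is exchanged, and on the same geometries the calculation yields a 7.5 kcal/mol barrier at B3LYP-D3(BJ)/6-31G(d)//B3LYP-D3(BJ)/def2-SVP in the gas phase, in electronic energy, above the separated molecules. Beside it stands a reaction energy of -43.4 kcal/mol at B3LYP-D3(BJ)/6-31G(d)//B3LYP-D3(BJ)/def2-SVP in the gas phase, in electronic energy, between the separate, relaxed molecules of the two sides. Going from B3LYP-D3(BJ)/def2-SVP to B3LYP-D3(BJ)/6-31G(d)//B3LYP-D3(BJ)/def2-SVP, in electronic energy in the gas phase, lowers the barrier, counted from the separated molecules, by 2.5 kcal/mol.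

What of another functional on the original basis set? The answer here is a 10.9 kcal/mol barrier at PBE0-D3(BJ)/def2-SVP//B3LYP-D3(BJ)/def2-SVP in the gas phase, in electronic energy, above the separated molecules. The reaction energy in this case is a reaction energy of -43.9 kcal/mol at PBE0-D3(BJ)/def2-SVP//B3LYP-D3(BJ)/def2-SVP in the gas phase, in electronic energy, between the separate, relaxed molecules of the two sides. Going from B3LYP-D3(BJ)/def2-SVP to PBE0-D3(BJ)/def2-SVP//B3LYP-D3(BJ)/def2-SVP, in electronic energy in the gas phase, moves the barrier, counted from the separated molecules, by 0.9 kcal/mol: the two values count as about the same.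

The remaining level exchanges functional and basis set at once, and on the same geometries the calculation gives a 19.9 kcal/mol barrier at M06-2X/def2-TZVP//B3LYP-D3(BJ)/def2-SVP in the gas phase, in electronic energy, above the separated molecules. With it comes a reaction energy of -41.4 kcal/mol at M06-2X/def2-TZVP//B3LYP-D3(BJ)/def2-SVP in the gas phase, in electronic energy, between the separate, relaxed molecules of the two sides. Going from B3LYP-D3(BJ)/def2-SVP to M06-2X/def2-TZVP//B3LYP-D3(BJ)/def2-SVP, in electronic energy in the gas phase, raises the barrier, counted from the separated molecules, by 9.9 kcal/mol. Outside that comparison, ωB97M-V/def2-TZVP, which benchmarks usually find more accurate, gives this step a barrier of 15.7 kcal/mol and a reaction energy of -46.8 kcal/mol on the same geometries.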